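Student: Starting from `C=[C:7]1[O:1][C:5](=O)[C@@:4]1(C)c1ccncc1>>C=[C:7]=[C:4](C)c1ccncc1.O=[C:5]=[O:1]`, which bonds have to be made and broken, and what stands on each side?

Tutor: Two bonds have to break, C4-C5 and O1-C7, and both belong to the ring of the reactant. The step drawn here, read from left to right, is a loss of carbon dioxide from a 4-alkylidene beta-lactone to an allene. The left side is one molecule, `C=[C:7]1[O:1][C:5](=O)[C@@:4]1(C)c1ccncc1`, a four-membered lactone with an exocyclic methylene group. In it, O1 joins the carbonyl carbon C5 to C7, the ring carbon that bears the methylene group, and C4 bridges C5 and C7. C4 is the drawn stereocentre, and it carries a methyl group and a pyridine ring joined through the carbon opposite the ring nitrogen. The right side is two molecules: the allene `C=[C:7]=[C:4](C)c1ccncc1` and carbon dioxide `O=[C:5]=[O:1]`. Among the labelled atoms, no pair that was unbonded on the left is bonded on the right; what is new is a second bond within two pairs that were already joined. C4-C7 rises to a double bond, and C7 becomes the central carbon of the allene, between C4 and the methylene carbon. C5-O1 rises to a double bond, with C5 as the carbon of carbon dioxide and O1 as one of its two oxygens. The stereocentre drawn at C4 is gone on the right.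

The two reaction energies told here are taken between the separate, relaxed molecules of the two sides, as the product side's energy less the reactant side's; the level is B3LYP-D3(BJ)/def2-SVP in the gas phase, for geometries and harmonic frequencies too; throughout this class one molecule becomes two; 298.15 K, every species an ideal gas at 1 atm. This step's reaction energy is -3.1 kcal/mol in electronic energy and -16.8 kcal/mol in free energy: a correction of -13.7 kcal/mol. One molecule ends as two, so vibration has turned into free motion: the entropy term alone comes to -11.9 kcal/mol; the rest of the correction, -1.8 kcal/mol, is zero-point energy and thermal enthalpy. For the 8,144 computed steps of whatever class in which one molecule becomes two, the largest with 24 non-hydrogen atoms, the corrections centre on a median of -15.1 kcal/mol, with four in five between -17.1 kcal/mol and -13.3 kcal/mol; a step of an unknown class can go by this: take 15.1 kcal/mol off its electronic reaction energy, give or take 2.0 kcal/mol. That margin comes from the steps counted, most of which lose a small molecule, and does not hold for every class: many steps that split a molecule take off about 18 kcal/mol. Counting this class alone, 60 steps give a median correction of -14.1 kcal/mol, four in five between -14.3 kcal/mol and -13.6 kcal/mol; the step told here stands inside that range. The class's rule gives a further step's reaction energy in free energy as its electronic reaction energy less 14.1 kcal/mol, give or take 0.5 kcal/mol, that range's farthest reach from its median; it is the correction's spread that the margin measures: how accurate the reaction energy is at this level is another matter. Here the rule by the count of molecules yields -18.2 kcal/mol and the calculation -16.8 kcal/mol: a gap of 1.4 kcal/mol, inside that rule's margin of 2.0 kcal/mol. The class's rule yields -3.1 kcal/mol less 14.1 kcal/mol, that is -17.2 kcal/mol, and leaves 0.4 kcal/mol to the computed -16.8 kcal/mol: inside the class's margin of 0.5 kcal/mol; the nearer estimate is the class's.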